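`C[Si](C)(C)/[C:1](=[CH:6]/[C:5](C)=[O:3])[CH3:7]`

As drawn, the alkene carbon C1 carries a trimethylsilyl group and the methyl carbon C7, while its partner C6 is joined to the carbonyl carbon C5, which bears a second methyl group and the oxygen O3. The reaction as drawn is `C[Si](C)(C)/[C:1](=[CH:6]/[C:5](C)=[O:3])[CH3:7]>>C[Si](C)(C)[C:1](/[CH:6]=[C:5](/C)[OH:3])=[CH2:7]`. H7-C7 breaks and H7-O3 forms. C7-C1 rises to a double bond and C6-C5 rises to a double bond, while C1-C6 drops to a single bond and C5-O3 drops to a single bond.

The step drawn here, read from left to right, is a [1,5] sigmatropic shift of hydrogen from a methyl group, cis to the carbonyl group, to the oxygen of an enone or enal, giving a dienol.

The forecaster reasoned that H7 would pass between C7 and O3 in a single event with no intermediate; it concluded that the path would run in one stage. The forecaster expected the breaking of H7-C7 and the making of H7-O3 to be so tightly coupled that the two bonds would change together. The forecaster reasoned that the carbon-hydrogen bond would have to be largely broken before O3 could take over the hydrogen, and that the dienol would be less stable than the conjugated ketone. It concluded that the transition state should be late. The forecaster thought the trimethylsilyl group would lower the barrier a little, while it expected the poor preorganization of the open chain to outweigh that.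

The calculation now takes up the same path. What follows is electronic energy at B3LYP-D3(BJ)/def2-SVP in the gas phase, with each barrier counted from the minimum at the reactant end of the path, wherever nothing else is named. Bond orders are Wiberg bond orders in the IAO basis and charges are IAO charges.

The bonds to watch are H7-C7 and H7-O3. 25% of the way along the stretch of the path in which the bonds change, the electronic energy at B3LYP-D3(BJ)/def2-SVP in the gas phase lies 19.6 kcal/mol above the minimum at the reactant end of the path; H7-O3 measures 1.56 Å (bond order 0.13), H7-C7 measures 1.14 Å (0.76).

Where does the transition state lie? The transition state comes at 44% of the stretch of the path in which the bonds change. The blind forecast that the transition state would be late does not hold: judged by how far the bond changes have come at the transition state, 52% on average (under 40% early, over 60% late), the transition state is central; the per cent of the stretch says where it lies on the way, which is another measure.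

How do H7-C7 and H7-O3 stand at that point? At the transition state, H7-C7 and H7-O3 are about equally far along. H7-C7 has made half of its change by 42% of the stretch of the path in which the bonds change, and H7-O3 has made half of its change by 44% of that stretch. As to sequence, the blind forecast that the two bonds would change together along the path is left without a verdict here. The forecast that the path would run in one stage holds: along the path the bonds change in one stage.

For the climb to the transition state, the calculation yields a barrier that comes to 31.4 kcal/mol above the minimum at the reactant end of the path, in electronic energy at ωB97M-V/def2-TZVP//B3LYP-D3(BJ)/def2-SVP in the gas phase. The path itself carries a barrier that comes to 28.2 kcal/mol above the minimum at the reactant end of the path, in electronic energy at B3LYP-D3(BJ)/def2-SVP in the gas phase. The blind forecast of 42.0 kcal/mol for the barrier in electronic energy above the minimum at the reactant end of the path at B3LYP-D3(BJ)/def2-SVP in the gas phase lies 13.8 kcal/mol over the calculated value.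

Then H7-O3 and H7-C7 come up once more. 93% of the way along the stretch of the path in which the bonds change, the electronic energy at B3LYP-D3(BJ)/def2-SVP in the gas phase lies 14.7 kcal/mol above the minimum at the reactant end of the path; H7-O3 measures 0.98 Å (bond order 0.76), H7-C7 measures 1.86 Å (0.07). At 93% of that stretch the path is not yet at its end: the energy there lies 4.4 kcal/mol above the minimum at the product end of the path. The calculation gives a reaction energy of 10.3 kcal/mol between the minima at the two ends of the path, in electronic energy at B3LYP-D3(BJ)/def2-SVP in the gas phase.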